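Question: in the step `CO[B:1](OC)[CH2:7][CH:9]=[CH2:8].FC[CH:5]=[O:6]>>CO[B:1](OC)[O:6][C@@H:5](CF)[CH2:8][CH:9]=[CH2:7]`, which bonds are new on the product side, which are gone, and what stands at the reacting atoms?

Two methoxy groups sit on B1, and its third substituent is an allyl chain, bonded through the methylene carbon C7, with C9 as the middle carbon and C8 as the terminal methylene carbon. C5 is a carbonyl carbon bearing one hydrogen and a fluoromethyl group, and O6 is its oxygen. As drawn, from left to right, this step is an allylboration of an aldehyde.

The left side holds two molecules, the boron compound `[CH2:8]=[CH:9][CH2:7][B:1](OC)OC` and the aldehyde `[O:6]=[CH:5]CF`. The right side holds one molecule, `[CH2:7]=[CH:9][CH2:8][C@H:5](CF)[O:6][B:1](OC)OC`. Two bonds are new there: C8-C5 joins the end of the allyl chain to the former carbonyl carbon, and B1-O6 joins boron to the former carbonyl oxygen. One bond is gone: C7-B1 breaks. O6-C5 drops to a single bond. In the chain, C8-C9 drops to a single bond and C9-C7 rises to a double bond, which makes C7 the terminal methylene carbon of the product. C5 now carries four different substituents: O6, C8, the fluoromethyl group and one hydrogen. The product is drawn with one defined configuration at C5. B1 is bonded to three oxygen atoms.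

A reaction energy is the difference between the separate, relaxed molecules of the two sides; the energies are electronic, in the gas phase; the two levels differ in how the energy is computed, not in the structures: the geometries are those of B3LYP-D3(BJ)/def2-SVP. The reaction energy of this step is -49.6 kcal/mol at M06-2X/def2-TZVP, -46.7 kcal/mol at ωB97M-V/def2-TZVP; that is a shift of +2.9 kcal/mol. Over 98 counted steps of this class, shifts run from +2.1 kcal/mol to +3.1 kcal/mol in eight cases of ten, with a median of +2.6 kcal/mol; this step, one of those counted, lies inside that span. For a further step of this class, the estimate of the reaction energy at ωB97M-V/def2-TZVP is the value at M06-2X/def2-TZVP plus 2.6 kcal/mol, allowing 0.5 kcal/mol (how far that span reaches from its median); what the margin covers is the shift's spread among the counted steps, not the error of either level. For this step the rule yields -49.6 kcal/mol plus 2.6 kcal/mol, that is -47.0 kcal/mol, against -46.7 kcal/mol at ωB97M-V/def2-TZVP, 0.3 kcal/mol away, inside the margin.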